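`COCCC[C:5](C)([CH3:7])[Se@:8](C)=[O:6]>>COCCC[C:5](C)=[CH2:7].C[Se:8][OH:6]`

`CCC(=O)CC[C:5](C)([CH3:7])[Se@@:8](C)=[O:6]>>CCC(=O)CC[C:5](C)=[CH2:7].C[Se:8][OH:6]`

The pair shown is made of two reactions of a single class: each time, from left to right as drawn, a selenoxide syn elimination.

Same in both: the reacting atoms. On the left-hand side of the methoxymethyl member and of the propanoyl member stands one molecule, a selenoxide. Its C5 is bonded to Se8, to a methyl carbon, to C7, a second methyl carbon that holds H7, and to a chain. Se8 carries a methyl group of its own and the doubly bonded O6. The right-hand side of each member has two molecules: an alkene with its double bond between C5 and C7, and a small selenium compound in which Se8 holds the methyl group and O6, with the former H7 bonded to O6.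

New on the right: H7-O6 forms; C5-C7, single on the left, is double; and Se8-O6, double on the left, is single. Gone: H7-C7 breaks and C5-Se8 breaks.

The one changed group stands at the end of the chain: methoxymethyl in the methoxymethyl member, propanoyl in the propanoyl member. Two methylene carbons separate it from C5, on both sides of each reaction. It stands neither on an atom whose bonds change nor next to one.

Only the medium changes; the reaction energies stay electronic and at B3LYP-D3(BJ)/def2-SVP; one definition serves both members: right-hand side less left-hand side, taken between the separate, relaxed molecules of the two sides; reaction energies are ranked with their signs, the more negative being the lower, and not ranked at 1.0 kcal/mol or less apart; the same structures, those optimised in the gas phase, are used in both media.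

The reaction energies in the gas phase are 5.8 kcal/mol (the methoxymethyl member) and 7.5 kcal/mol (the propanoyl member), so that the methoxymethyl member lies 1.7 kcal/mol lower.

Taken in a conductor-like polarizable continuum model of acetonitrile, the reaction energy is 5.9 kcal/mol in the methoxymethyl member's case and 7.3 kcal/mol in the propanoyl member's; the difference comes to 1.4 kcal/mol, and the lower value belongs to the methoxymethyl member.

The propanoyl member's reaction energy less the methoxymethyl member's equals the energy of an exchange on paper, in which the propanoyl member's reaction runs forwards and the methoxymethyl member's backwards.

The methoxymethyl member's reaction energy shifts by +0.1 kcal/mol between the gas phase and the conductor-like model of acetonitrile; the propanoyl member's shifts by -0.2 kcal/mol; the difference between the two changes by 0.3 kcal/mol, from +1.7 kcal/mol to +1.4 kcal/mol.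

For 67 counted pairs from 71 reactions of the class, one reaction energy shifts by 1.1 kcal/mol and a pair's difference by 1.1 kcal/mol (median sizes); in eight pairs out of ten the difference changes by 1.7 kcal/mol at most; ranking is possible in the gas phase for 49 pairs: in the conductor-like model of acetonitrile the ranking comes out the same in 40, opposite in none, too close to call in 9; this pair is one of the pairs counted for the class.

For a pair of the class that was not counted, no correction is applied: the difference in the gas phase is taken over in the conductor-like model of acetonitrile, and eight times out of ten that misses by 1.7 kcal/mol or less; the lower member stays the lower in 40 of 49 pairs that can be ranked; here the difference is no steadier than a single reaction energy, whose median shift is 1.1 kcal/mol against 1.1 kcal/mol; the 1.7 kcal/mol reflects how the differences scatter, not how accurate the continuum model is.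

The rule, applied to this pair, misses by 0.3 kcal/mol, within the 1.7 kcal/mol allowed; and the methoxymethyl member keeps the lower reaction energy from the gas phase to the conductor-like model of acetonitrile.

How often such an estimate holds was counted on some computed cases of the class; for further cases it may hold less often.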